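Let us put on the board what the forecaster could see, and what it could not. It had the two drawn molecules, the product, the list of changing bonds, and the method; it had no energy, no length and no bond order from the calculation. To fix names, partner A is `C[C:5](=O)[OH:6]`, which bears C5 and O6, and partner B is `C/[CH:1]=[CH:8]\N`, which bears C1 and C8. In the drawings C5 is the carboxyl carbon and O6 its hydroxyl oxygen; C8 is the alkene carbon that carries the amino group, and C1 is the alkene carbon that carries the methyl group. The bond C5-C8 forms, the bond O6-C1 forms, and the bond C5-O6 breaks. The reacting atoms C5, O6, C1 and C8 close a ring of four atoms at the saddle point.

Now the reasoning. The forecaster argued that the pairing of ends would be awkward. It reasoned that the carbon remote from nitrogen should be the nucleophilic end of partner B, and that this carbon was nonetheless asked to take up the hydroxyl oxygen. The forecaster concluded that no smooth push and pull would ease the climb. It thought that the amino and methyl groups could not rescue a cramped ring of four reacting atoms, so it expected a barrier above those of ordinary polar additions. For the geometry, the forecaster pictured a new carbon-carbon contact that would still be long at the saddle point. It expected the breaking carbon-oxygen bond to be stretched but still present. The forecaster judged that bond making and bond breaking would be balanced there, so it expected a transition state midway along the path.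

We turn to the optimised saddle point and walk round the ring. For the new carbon-carbon bond the optimised structure has a C5-C8 distance of 1.84 Å at the transition state. On that bond, the forecast of 2.05 Å for C5-C8 was 0.21 Å too long. Next on the board is the bond that opens, which starts from a C5-O6 distance of 1.34 Å at the reactant end of the path and stands at a C5-O6 distance of 1.59 Å at the transition state. The forecast of 1.85 Å for C5-O6 was 0.26 Å too long. The remaining side of the ring shows an O6-C1 distance of 2.00 Å.

How far has each bond come? A word on definitions: bond orders are Wiberg bond orders in the IAO basis and charges are IAO charges, at B3LYP-D3(BJ)/def2-SVP. In these terms C5-C8 stands at 58% of its change in bond order at the transition state, and C5-O6 stands at 40% of its change in bond order. For the oxygen side, O6-C1 stands at 33% of its change in bond order. Across the ring, on average the three forming and breaking bonds stand at 44% of their change in bond order. As for where the saddle point lies on the path, the blind forecast that the transition state would be central holds: this is a central transition state.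

That leaves the height of the climb. Our convention: what follows is electronic energy at ωB97M-V/def2-TZVP on geometries from B3LYP-D3(BJ)/def2-SVP in the gas phase wherever nothing else is named, with each barrier counted from the complex of the two partners. Splitting the climb from the separated molecules into its parts, the 35.8 kcal/mol of electronic energy to distort partner A, the 20.6 kcal/mol of electronic energy to distort partner B and the electronic interaction energy of -3.5 kcal/mol between them add up to the barrier of 52.9 kcal/mol in electronic energy above the separated molecules at B3LYP-D3(BJ)/def2-SVP in the gas phase. From the complex, the calculation finds a 61.4 kcal/mol barrier in electronic energy above the complex of the two partners at ωB97M-V/def2-TZVP//B3LYP-D3(BJ)/def2-SVP in the gas phase. Set against this number, the blind forecast of 48.0 kcal/mol for the barrier in electronic energy above the complex of the two partners at ωB97M-V/def2-TZVP//B3LYP-D3(BJ)/def2-SVP in the gas phase was 13.4 kcal/mol too low.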